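Student: How high is the barrier when `C=C(N)O` and `[H]/N=C/OC` join into `[H]/N=C/C(N)(O)COC`, and how close could a forecast from the structures alone come?

Tutor: Let us look at what the forecaster had in hand. It saw the two reactants, the product, the list of bonds that change, and the method and medium of the calculation. It saw no energy, no length and no bond order. With labels the reaction reads `N[C:6](O)=[CH2:1].[H]/N=[CH:2]/[O:4]C>>[H]/N=[CH:2]/[C:6](N)(O)[CH2:1][O:4]C`.

The drawn structures tell this much to anyone. C2-C6 forms and O4-C1 forms. C2-O4 breaks. C6-C1 drops to a single bond. In the reactant the methoxy oxygen O4 is bonded to the imine carbon C2; in the product it is bonded to the methylene carbon C1, and C2 is bonded to C6, the carbon that bears the amino and hydroxyl groups. The four reacting atoms C2, C6, C1 and O4 form a ring of four atoms at the transition state.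

Now the forecaster's reasoning. The forecaster argued that exchanging one sigma bond for another across a pi bond in a four-membered ring should be costly, because overlap in such a ring was thought to be poor. It mistakenly reasoned that the amino and hydroxyl groups would make C6 nucleophilic, whereas such donors make the far carbon C1 the nucleophilic end; it also reasoned that the imine nitrogen would make C2 electrophilic. The forecaster concluded that this polar character should bring the barrier below that of a nonpolar four-centre exchange, while it would remain above that of a simple addition. For the lengths, the forecaster pictured C2-O4 as only moderately stretched beyond a normal single bond, and it expected the new O4-C1 contact to be long and weak. The forecaster judged that bond making and bond breaking would both be roughly equally accomplished, so it expected a central transition state.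

Then the calculation, geometry before energy. At the saddle point it gives 1.84 Å for C2-C6 and 1.90 Å for O4-C1 and 1.56 Å for C2-O4 at the transition state. A word on terms: by bond order is meant the Wiberg bond order in the IAO basis, by charge the IAO charge, at B3LYP-D3(BJ)/def2-SVP on the data set's geometries. For the two forming bonds the calculation gives a bond order of 0.53 for C2-C6 at the transition state and a bond order of 0.42 for O4-C1. The breaking bond shows a bond order of 0.71 for C2-O4, and the former double bond shows a bond order of 1.21 for C6-C1. On the two bonds at C2: at the transition state, C2-O4 is less advanced than C2-C6. As an average over the ring: the three forming and breaking bonds have made 45% of their change in bond order on average at the transition state.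

For the energies a convention is needed: barriers are counted from the separate reactants, each as the data set optimised it on its own; unless something else is named they are given in electronic energy, in the gas phase, at B3LYP-D3/TZVP. The energies are the RGD1 data set's own, at B3LYP-D3/TZVP; the set assigned the saddle point to this reaction with a trained classifier and reports no path followed from it at a DFT level; bond orders and charges are ours, at B3LYP-D3(BJ)/def2-SVP on the data set's geometries. The calculation gives a barrier of 66.5 kcal/mol in electronic energy at B3LYP-D3/TZVP in the gas phase (above the separate reactants, each as the data set optimised it on its own). For the balance between the two sides it gives a -9.2 kcal/mol reaction energy in electronic energy at B3LYP-D3/TZVP in the gas phase (between the molecules of the two sides, each as the data set optimised it on its own). For the way back it gives a reverse barrier in electronic energy at B3LYP-D3/TZVP in the gas phase (above the product as the data set optimised it on its own) that comes to 75.7 kcal/mol.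

Now the verdicts, item by item. On the barrier: the blind forecast of 42.0 kcal/mol for the barrier in electronic energy at B3LYP-D3/TZVP in the gas phase (above the separate reactants, each as the data set optimised it on its own) was 24.5 kcal/mol too low. On the breaking bond: the blind forecast of 1.88 Å for C2-O4 at the transition state was 0.32 Å too long. On the new bond to oxygen: the forecast of 2.02 Å for O4-C1 was 0.12 Å too long, which counts as a hit. On the position of the saddle point: the blind forecast that the transition state would be central holds: the transition state is central.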